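`O=[C:9]([CH:3]=[N+:7]=[N-:4])[CH2:8]COc1ccccc1`

Notes to self, structures first. C3 carries one hydrogen and the diazo unit, with N7 bound to it and N4 at the end. Next to C3 sits the carbonyl carbon C9, and C9 also holds C8, a methylene that starts the chain to the phenoxy group.

The reaction as drawn: `O=[C:9]([CH:3]=[N+:7]=[N-:4])[CH2:8]COc1ccccc1>>[N:4]#[N:7].O=[C:9]=[CH:3][CH2:8]COc1ccccc1`. As drawn, from left to right, this step is a Wolff rearrangement. Reading the two sides, C3-N7 breaks and dinitrogen leaves. C8-C9 breaks, C8-C3 forms, C9-C3 rises to a double bond, and N4-N7 rises to a triple bond.

From the structures the forecaster reasoned that conjugation of the diazo group with the ketone should stabilise the reactant. It reasoned that this conjugation would make bending the diazo group and stretching C3-N7 costly. The forecaster expected C8 to migrate reasonably well with no special stabilisation. The forecaster reasoned that these costs would set the barrier. On the other end of the step, the forecaster reasoned that the triple bond of free dinitrogen and the change from ketone to ketene would govern the reaction energy. The forecaster argued that the ketene should be somewhat less stable than the ketone. It expected an exothermic net result.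

Now the calculation. What follows is electronic energy at ωB97M-V/def2-TZVP on geometries from B3LYP-D3(BJ)/def2-SVP in the gas phase wherever nothing else is named, with each barrier counted from the reactant at its lowest located minimum. The step faces a barrier in electronic energy above the reactant at its lowest located minimum at ωB97M-V/def2-TZVP//B3LYP-D3(BJ)/def2-SVP in the gas phase that comes to 33.5 kcal/mol. The blind forecast of 32.0 kcal/mol for the barrier in electronic energy above the reactant at its lowest located minimum at ωB97M-V/def2-TZVP//B3LYP-D3(BJ)/def2-SVP in the gas phase lies 1.5 kcal/mol under the calculated value and counts as a hit.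

Next, the kinds of energy, one at a time. With zero-point energy included, the step shows a barrier in electronic energy with zero-point energy above the reactant at its lowest located minimum at ωB97M-V/def2-TZVP//B3LYP-D3(BJ)/def2-SVP in the gas phase that comes to 29.8 kcal/mol. Enthalpy comes next, with a barrier in enthalpy above the reactant at its lowest located minimum at ωB97M-V/def2-TZVP//B3LYP-D3(BJ)/def2-SVP in the gas phase that comes to 30.5 kcal/mol. Free energy brings a barrier in free energy (harmonic, 1 atm) above the reactant at its lowest located minimum at ωB97M-V/def2-TZVP//B3LYP-D3(BJ)/def2-SVP in the gas phase that comes to 28.0 kcal/mol.

The low-mode treatment after Grimme places each vibration's entropy between that of a harmonic oscillator and that of a free rotor, closer to the rotor the softer the vibration, and it keeps zero-point energy and enthalpy harmonic. That treatment brings a barrier in free energy (low modes after Grimme, 1 atm) above the reactant at its lowest located minimum at ωB97M-V/def2-TZVP//B3LYP-D3(BJ)/def2-SVP in the gas phase that comes to 28.7 kcal/mol.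

Now the same geometries at other levels. With the saddle point and the minima on both sides kept as optimised at B3LYP-D3(BJ)/def2-SVP, the barrier in electronic energy above the reactant at its lowest located minimum in the gas phase comes to 44.9 kcal/mol at B3LYP-D3(BJ)/def2-SVP, 36.8 kcal/mol at M06-2X/6-311+G(d,p), 40.6 kcal/mol at M06-2X/6-31G(d), 49.5 kcal/mol at PBE0-D3(BJ)/def2-SVP and 33.5 kcal/mol at ωB97M-V/def2-TZVP.

Continuum solvent comes last. Going from the gas phase to the SMD (solvation model based on density) continuum model of acetonitrile at B3LYP-D3(BJ)/def2-SVP, in electronic energy, raises the barrier, counted from the reactant at its lowest located minimum, by 1.2 kcal/mol.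

Then where the step leads. The path ends on a reaction energy in electronic energy between the minima at the two ends of the path at ωB97M-V/def2-TZVP//B3LYP-D3(BJ)/def2-SVP in the gas phase that comes to -33.6 kcal/mol. The blind forecast of -25.0 kcal/mol for the reaction energy in electronic energy between the separate, relaxed molecules of the two sides at ωB97M-V/def2-TZVP//B3LYP-D3(BJ)/def2-SVP in the gas phase lies 9.1 kcal/mol over the calculated value.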